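What barrier, what lengths for the changing bonds and what position along the path belong to the step `C[C:3](C)(/[CH:5]=[CH:1]/C1CCC1)[O:8][C:7]#[N:4]>>C[C:3](C)=[CH:5][C@H:1](C1CCC1)[N:4]=[C:7]=[O:8]`?

The forecaster reasoned that the isocyanate should be much more stable than the cyanate, and that this pull should keep the barrier down.

As drawn, from left to right, this step is a [3,3]-sigmatropic rearrangement of an allylic cyanate or thiocyanate to an isocyanate or isothiocyanate.

The drawn structures fix the atoms to follow. In the reactant, O8 sits on C3, which also carries two methyl groups and C5. C7 joins O8 to N4 and is triply bonded to N4. C5 is double-bonded to C1, and C1 carries a cyclobutyl ring. On the way to the product, N4-C1 forms and O8-C3 breaks. C3-C5 rises to a double bond, C5-C1 drops to a single bond, N4-C7 drops to a double bond, and C7-O8 rises to a double bond. The reacting atoms O8, C7, N4, C1, C5 and C3 form a ring of six atoms at the transition state.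

The forecaster looked next at the tertiary centre C3. The two methyl groups there should ease the loosening of the carbon-oxygen bond, since they would stabilise partial positive character developing at C3. The forecaster concluded that this stabilised breaking end and a strongly favourable reaction should make the transition state early. It expected the nitrogen-carbon distance to be long at that point, since bond formation should be weak there. It also expected the carbon-oxygen bond to be clearly stretched. The tertiary centre should help the barrier as well.

The calculation locates a transition state with a single imaginary frequency of 177i cm-1. The breaking bond starts from an O8-C3 distance of 1.53 Å at the reactant end of the path and stretches to an O8-C3 distance of 2.13 Å at the transition state. The forecast of 2.00 Å for O8-C3 proved 0.13 Å too short, which counts as a hit. The new bond has to arrive at an N4-C1 distance of 1.46 Å at the product end of the path, and the transition state holds it at an N4-C1 distance of 2.61 Å at the transition state. The forecast of 2.20 Å for N4-C1 proved 0.41 Å too short. The motion across the saddle point engages both of these bonds: O8-C3 makes up 57% of the stretching of the two forming and breaking bonds in the imaginary mode, while N4-C1 makes up 43% of the stretching of the two forming and breaking bonds in the imaginary mode.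

For the question of how far each bond has come, the bond orders are of Wiberg's kind, in the IAO basis and the charges are IAO charges, at B3LYP-D3(BJ)/def2-SVP. The arm that runs from O8 through C7 to N4 has a C7-O8 bond order of 1.51 at the transition state and an N4-C7 bond order of 2.40. The three-carbon arm has a C3-C5 bond order of 1.34 and a C5-C1 bond order of 1.57. On the first of these arms, the calculation pairs O8 with a charge of -0.32 e at the reactant end of the path with O8 with a charge of -0.43 e at the transition state. It pairs N4 with a charge of -0.34 e at the reactant end of the path with N4 with a charge of -0.46 e at the transition state. The two bonds that are made and broken stand at an O8-C3 bond order of 0.26 and an N4-C1 bond order of 0.12. O8-C3 has made 67% of its change in bond order, while N4-C1 has made 13% of its change in bond order. The two forming and breaking bonds have made 40% of their change in bond order on average. The blind forecast that the transition state would be early holds: the transition state is early. At the transition state, O8-C3 is further along than N4-C1. The path runs in two stages through a single transition state, with no minimum between them.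

What remains is the energy of the step. Here the level is ωB97M-V/def2-TZVP//B3LYP-D3(BJ)/def2-SVP in the gas phase, energies are told in electronic energy with zero-point energy and a barrier is measured from the reactant at its lowest located minimum, save where something else is named. Between the two end points the calculation has a -22.5 kcal/mol reaction energy between the reactant and the product, each at its lowest located minimum, in electronic energy with zero-point energy at ωB97M-V/def2-TZVP//B3LYP-D3(BJ)/def2-SVP in the gas phase. The climb to the transition state comes out as a barrier of 12.4 kcal/mol above the reactant at its lowest located minimum, in electronic energy with zero-point energy at ωB97M-V/def2-TZVP//B3LYP-D3(BJ)/def2-SVP in the gas phase. The blind forecast of 20.0 kcal/mol for the barrier in electronic energy with zero-point energy above the reactant at its lowest located minimum at ωB97M-V/def2-TZVP//B3LYP-D3(BJ)/def2-SVP in the gas phase proved 7.6 kcal/mol too high.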